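`COC(=O)[N-:4][N+:1](C)=[CH2:5].COC(=O)C[C:7]#[CH:3]`

Same in both reactions: the alkyne `[CH:3]#[C:7]CC(=O)OC`, the chain C5, N1, N4 in the other molecule, and the bonds that have to form. In that chain, C5 is a methylene end, doubly bonded to N1; N1 carries a methyl group and the positive formal charge, and N4 carries the negative one. On the alkyne, C3 is the terminal carbon with its hydrogen, and C7 holds the ester side chain.

The methoxy member is drawn as `COC(=O)[N-:4][N+:1](C)=[CH2:5].COC(=O)C[C:7]#[CH:3]>>COC(=O)C[C:7]1=[CH:3][N:4](C(=O)OC)[N:1](C)[CH2:5]1`, and the trifluoromethyl member as `C[N+:1](=[CH2:5])[N-:4]C(=O)C(F)(F)F.COC(=O)C[C:7]#[CH:3]>>COC(=O)C[C:7]1=[CH:3][N:4](C(=O)C(F)(F)F)[N:1](C)[CH2:5]1`. Reading the drawings: C5-C7 forms and N4-C3 forms. C5-N1 drops to a single bond, and C7-C3 goes from triple to double. The product holds a five-membered ring.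

What differs is one group. It stands on the carbonyl carbon attached to N4: methoxy in one member, trifluoromethyl in the other. The varied group sits two bonds from N4, an atom that gains a bond, and C5 lies at the other end of the chain, past N1.

Open questions for later me: how high is the barrier in each member? Does N4-C3 at the transition state differ between them, with the group this close by? Does C5-C7, at the other end, differ too? How far has each new bond come? Where does each reaction end in energy?

Ground rules: unless something else is named, barriers are counted from the separated molecules and given in electronic energy, in the gas phase, at ωB97M-V/def2-TZVP//B3LYP-D3(BJ)/def2-SVP. On to the barrier itself, as computed: going from the methoxy member to the trifluoromethyl member raises the barrier in electronic energy above the separated molecules at ωB97M-V/def2-TZVP//B3LYP-D3(BJ)/def2-SVP in the gas phase by 5.5 kcal/mol, from 4.8 kcal/mol to 10.3 kcal/mol.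

Now each transition state, one bond at a time. Begin with N4-C3, the forming bond on the nitrogen beside the changed carbonyl. N4-C3 at the transition state of the trifluoromethyl member, 2.28 Å, is longer than that bond at the transition state of the methoxy member, 2.21 Å. Then C5-C7, the forming bond at the methylene end of the chain: C5-C7 at the transition state of the methoxy member, 2.32 Å, is longer than that bond at the transition state of the trifluoromethyl member, 2.20 Å.

Note on terms for the next part: by bond order is meant the Wiberg bond order in the IAO basis, at B3LYP-D3(BJ)/def2-SVP. How far along are the two new bonds in the methoxy member? At the transition state of the methoxy member, C5-C7 and N4-C3 are about equally far along. Set side by side, the two members are about the same in the share of its change in bond order that C5-C7 has made and the share of its change in bond order that N4-C3 has made, all at the transition state. As for the place of the saddle point on the path, the transition state is early in both members.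

The other end of the step is the product. In the calculation, the reaction energy in electronic energy between the separate, relaxed molecules of the two sides at ωB97M-V/def2-TZVP//B3LYP-D3(BJ)/def2-SVP in the gas phase for the methoxy member, -69.4 kcal/mol, is lower than that for the trifluoromethyl member, -60.7 kcal/mol.

A second pair of computed barriers is worth keeping beside the one above: the barrier in electronic energy above the separated molecules at B3LYP-D3(BJ)/def2-SVP in the gas phase for the trifluoromethyl member, 3.7 kcal/mol, is higher than that for the methoxy member, -0.8 kcal/mol.

Does the barrier go along with the N4-C3 distance at the transition state here?

In this pair the lower barrier in electronic energy above the separated molecules at ωB97M-V/def2-TZVP//B3LYP-D3(BJ)/def2-SVP in the gas phase goes with the shorter N4-C3 distance at the transition state.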